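On seeing `C[C:1](C)([OH:6])[CH:3](N)[CH:2]=O` next to its two products, `C[C:1](C)=[CH:3]N` and `O=[CH:2][OH:6]`, the forecaster pictured the hydroxyl oxygen swinging from the carbon that bears the two methyl groups over to the aldehyde carbon. Read off the drawing, the job is plain enough. C2-O6 forms. C3-C2 breaks, and C1-O6 breaks as well. C1-C3 rises to a double bond. The reacting atoms C1, O6, C2 and C3 close a ring of four at the transition state.

The forecaster reasoned that a ring this small should give poor orbital overlap, and that the price of the lost bonds would be only partly repaid by the new ones. It expected a costly step for that reason. The forecaster thought that three features of the substrate would soften the cost. The two methyl groups on C1 should steady any positive character that builds up as the oxygen departs. The amino group on C3 was thought to push electron density toward the new double bond and toward the departing formyl carbon. The aldehyde carbon, in the forecaster's view, could accept the oxygen while the old bonds were still largely in place. The barrier would then come out below that of an unassisted fragmentation of this type, the forecaster concluded, though it should stay a serious one. For the geometry, the forecaster pictured the old bond from oxygen to C1 as clearly stretched, and it expected the new bond from oxygen to C2 to be still long. The forecaster assumed that the aldehyde carbon would have pyramidalised only in part. The forecaster judged that making and breaking should be about equally advanced and that the energies of the two sides would lie close, so it guessed a transition state midway along the path.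

Now to the optimised structures, starting with the oxygen leaving its old carbon. The reactant minimum has a C1-O6 distance of 1.43 Å at the reactant end of the path, and the saddle point has a C1-O6 distance of 2.02 Å at the transition state. On that length, the forecast of 2.00 Å for C1-O6 is 0.02 Å shorter than the calculated value and counts as a hit. The new contact of the oxygen comes next: the calculation finds a C2-O6 distance of 1.61 Å, on its way to a C2-O6 distance of 1.35 Å at the product end of the path. The blind forecast of 1.85 Å for C2-O6 at the transition state is 0.24 Å longer than the calculated value. The carbon-carbon bond to the formyl group goes from a C3-C2 distance of 1.53 Å at the reactant end of the path to a C3-C2 distance of 1.71 Å at the transition state.

How high is the climb? A word on conventions: barriers are counted from the minimum at the reactant end of the path; unless something else is named they are given in electronic energy, in the gas phase, at B3LYP-D3(BJ)/def2-SVP. The saddle point, which shows a single imaginary frequency of 571i cm-1, stands for a 51.7 kcal/mol barrier in electronic energy above the minimum at the reactant end of the path at B3LYP-D3(BJ)/def2-SVP in the gas phase. Set against this number, the blind forecast of 50.0 kcal/mol for the barrier in electronic energy above the minimum at the reactant end of the path at B3LYP-D3(BJ)/def2-SVP in the gas phase lies 1.7 kcal/mol under the calculated value and counts as a hit. The step as a whole comes with a -9.3 kcal/mol reaction energy in electronic energy between the minima at the two ends of the path at B3LYP-D3(BJ)/def2-SVP in the gas phase.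

What remains is where along the way the saddle point sits. Here charges are IAO charges and bond orders are Wiberg bond orders in the IAO basis. Bond by bond, C1-O6 has made 68% of its change in bond order at the transition state, and C2-O6 has made 58% of its change in bond order. For the carbon-carbon bond, C3-C2 has made 30% of its change in bond order. On average the three forming and breaking bonds stand at 52% of their change in bond order. As to the place of the saddle point on the path, the blind forecast that the transition state would be central holds: the transition state is central.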